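In `CC(C)(C1CC1)[C:8]#[CH:1].C[S:6][OH:3]>>CC(C)(C1CC1)[C:8](=[CH2:1])[S@:6](C)=[O:3]`, the bonds C1-H3 and C8-S6 have to form and O3-H3 has to break. C1-C8 is drawn triple on the left and double on the right, and O3-S6 single on the left and double on the right.

The step drawn here, read from left to right, is a syn addition of a sulfenic acid to an alkyne over five centres, giving the vinyl sulfoxide.

H3 moves from O3 to C1, and S6 attaches to C8, the alkyne carbon that carries the quaternary centre with its two methyl groups and its three-membered ring. How high is the saddle point of this step, and how many numbers can one saddle point carry?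

A height needs a convention. Barriers are counted from the separated molecules; unless something else is named they are given in electronic energy, in the gas phase, at ωB97M-V/def2-TZVP//B3LYP-D3(BJ)/def2-SVP. On that footing the step has a barrier of 13.8 kcal/mol at ωB97M-V/def2-TZVP//B3LYP-D3(BJ)/def2-SVP in the gas phase, in electronic energy, above the separated molecules.

What becomes of this number once zero-point energy enters? The step then has a barrier of 12.5 kcal/mol at ωB97M-V/def2-TZVP//B3LYP-D3(BJ)/def2-SVP in the gas phase, in electronic energy with zero-point energy, above the separated molecules. Seen at the level of the geometry, at B3LYP-D3(BJ)/def2-SVP in the gas phase, electronic energy with zero-point energy in place of electronic energy lowers the barrier, counted from the separated molecules, by 1.3 kcal/mol.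

What about enthalpy? The enthalpy of activation is the difference in enthalpy between the saddle point and the starting molecules, which includes the zero-point energy, the thermal energy and the pressure-volume term. Counted this way, the step shows a barrier of 11.7 kcal/mol at ωB97M-V/def2-TZVP//B3LYP-D3(BJ)/def2-SVP in the gas phase, in enthalpy, above the separated molecules. Again at the level of the geometry, at B3LYP-D3(BJ)/def2-SVP in the gas phase, enthalpy in place of electronic energy lowers the barrier, counted from the separated molecules, by 2.1 kcal/mol.

Where does free energy place the same saddle point? With harmonic modes, the step has a barrier of 25.2 kcal/mol at ωB97M-V/def2-TZVP//B3LYP-D3(BJ)/def2-SVP in the gas phase, in free energy (harmonic, 1 atm), above the separated molecules. The matching shift reads as follows in a sentence of its own: at B3LYP-D3(BJ)/def2-SVP in the gas phase, free energy (harmonic, 1 atm) in place of electronic energy raises the barrier, counted from the separated molecules, by 11.4 kcal/mol. The treatment of the low modes gives a barrier of 25.8 kcal/mol at ωB97M-V/def2-TZVP//B3LYP-D3(BJ)/def2-SVP in the gas phase, in free energy (low modes after Grimme, 1 atm), above the separated molecules. In the same comparison, at B3LYP-D3(BJ)/def2-SVP in the gas phase, free energy (low modes after Grimme, 1 atm) in place of electronic energy raises the barrier, counted from the separated molecules, by 12.0 kcal/mol.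

And the standard state? The harmonic treatment then gives a barrier of 23.3 kcal/mol at ωB97M-V/def2-TZVP//B3LYP-D3(BJ)/def2-SVP in the gas phase, in free energy (harmonic, 1 M), above the separated molecules. The low-mode treatment gives a barrier of 23.9 kcal/mol at ωB97M-V/def2-TZVP//B3LYP-D3(BJ)/def2-SVP in the gas phase, in free energy (low modes after Grimme, 1 M), above the separated molecules. For the first of these, at B3LYP-D3(BJ)/def2-SVP in the gas phase, free energy (harmonic, 1 M) in place of electronic energy raises the barrier, counted from the separated molecules, by 9.5 kcal/mol. For the second, at B3LYP-D3(BJ)/def2-SVP in the gas phase, free energy (low modes after Grimme, 1 M) in place of electronic energy raises the barrier, counted from the separated molecules, by 10.1 kcal/mol.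

What do other levels make of the same geometries? Side by side, with the saddle point and the minima on both sides kept as optimised at B3LYP-D3(BJ)/def2-SVP, the barrier in electronic energy above the separated molecules in the gas phase comes to 7.4 kcal/mol at B3LYP-D3(BJ)/def2-SVP, 8.1 kcal/mol at B3LYP-D3(BJ)/6-31G(d), 9.8 kcal/mol at B3LYP-D3(BJ)/def2-TZVP, 16.7 kcal/mol at ωB97X-D/6-311+G(d,p) and 13.8 kcal/mol at ωB97M-V/def2-TZVP.

How does each compare with the level of the geometry? In one comparison, in electronic energy in the gas phase, the change from B3LYP-D3(BJ)/def2-SVP to B3LYP-D3(BJ)/6-31G(d)//B3LYP-D3(BJ)/def2-SVP moves the barrier, counted from the separated molecules, by 0.7 kcal/mol, which counts as about the same. In a second, in electronic energy in the gas phase, the change from B3LYP-D3(BJ)/def2-SVP to B3LYP-D3(BJ)/def2-TZVP//B3LYP-D3(BJ)/def2-SVP raises the barrier, counted from the separated molecules, by 2.4 kcal/mol. In a third, in electronic energy in the gas phase, the change from B3LYP-D3(BJ)/def2-SVP to ωB97X-D/6-311+G(d,p)//B3LYP-D3(BJ)/def2-SVP raises the barrier, counted from the separated molecules, by 9.3 kcal/mol.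

Where does the step lead? It ends at the vinyl sulfoxide `C=C([S@](C)=O)C(C)(C)C1CC1`. The step has a -13.9 kcal/mol reaction energy at B3LYP-D3(BJ)/def2-SVP in the gas phase, in electronic energy, between the minima at the two ends of the path. The same path shows a -21.0 kcal/mol reaction energy at ωB97M-V/def2-TZVP//B3LYP-D3(BJ)/def2-SVP in the gas phase, in electronic energy, between the minima at the two ends of the path.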